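`[N-:9]=[N+:2]=[O:8].C[C:4](C1CCC1)=[CH2:6]`

Exam question: how high is the barrier of the step below at each level of theory, and how far do the levels differ from the level of the geometry?

On one side, C4 carries a methyl group and a cyclobutyl ring, and its double-bond partner C6 is a methylene end with two hydrogens. On the other side stands a chain of three atoms, with N2 in the middle bearing the positive formal charge, N9 at one end bearing the negative formal charge, and O8 at the other end. The step as drawn is `[N-:9]=[N+:2]=[O:8].C[C:4](C1CCC1)=[CH2:6]>>C[C@@:4]1(C2CCC2)[O:8][N:2]=[N:9][CH2:6]1`.

As drawn, from left to right, this step is a 1,3-dipolar cycloaddition of nitrous oxide to an alkene.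

O8-C4 forms and N9-C6 forms. C4-C6 drops to a single bond, and O8-N2 drops to a single bond. The product holds a five-membered ring of C4, O8, N2, N9 and C6, with the methyl group and the cyclobutyl ring both on C4. At the saddle point, the reacting atoms form a ring of five atoms.

The saddle point and the minima on both sides were optimised at B3LYP-D3(BJ)/def2-SVP, and each further level is a single point on those structures. What barrier does each level give, and how far does each one lie from the geometry's own level?

The setting, unless another is named: electronic energy, B3LYP-D3(BJ)/def2-SVP, the gas phase, with a barrier measured from the separated molecules. The saddle point stands at a barrier of 21.6 kcal/mol at B3LYP-D3(BJ)/def2-SVP in the gas phase, in electronic energy, above the separated molecules.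

The first single point gives a barrier of 27.1 kcal/mol at B3LYP/def2-SVP//B3LYP-D3(BJ)/def2-SVP in the gas phase, in electronic energy, above the separated molecules. With the basis set exchanged, the calculation arrives at a barrier of 19.2 kcal/mol at B3LYP-D3(BJ)/6-31G(d)//B3LYP-D3(BJ)/def2-SVP in the gas phase, in electronic energy, above the separated molecules. The next basis set brings a barrier of 25.0 kcal/mol at B3LYP-D3(BJ)/def2-TZVP//B3LYP-D3(BJ)/def2-SVP in the gas phase, in electronic energy, above the separated molecules. A change of functional on that basis set brings a barrier of 30.1 kcal/mol at ωB97X-D/def2-TZVP//B3LYP-D3(BJ)/def2-SVP in the gas phase, in electronic energy, above the separated molecules.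

Now the reaction energies. The geometry's own level has a reaction energy of -11.0 kcal/mol at B3LYP-D3(BJ)/def2-SVP in the gas phase, in electronic energy, between the separate, relaxed molecules of the two sides. The first single point comes to a reaction energy of -6.0 kcal/mol at B3LYP/def2-SVP//B3LYP-D3(BJ)/def2-SVP in the gas phase, in electronic energy, between the separate, relaxed molecules of the two sides. The next entry is a reaction energy of -15.5 kcal/mol at B3LYP-D3(BJ)/6-31G(d)//B3LYP-D3(BJ)/def2-SVP in the gas phase, in electronic energy, between the separate, relaxed molecules of the two sides. After it stands a reaction energy of -6.4 kcal/mol at B3LYP-D3(BJ)/def2-TZVP//B3LYP-D3(BJ)/def2-SVP in the gas phase, in electronic energy, between the separate, relaxed molecules of the two sides. The series closes with a reaction energy of -10.7 kcal/mol at ωB97X-D/def2-TZVP//B3LYP-D3(BJ)/def2-SVP in the gas phase, in electronic energy, between the separate, relaxed molecules of the two sides.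

What separates each barrier from that of the geometry's own level? The shifts come in the same order. For the dispersion term, at B3LYP-D3(BJ)/def2-SVP, in electronic energy, the D3(BJ) dispersion term lowers the barrier, counted from the separated molecules, by 5.5 kcal/mol. For the basis set, going from B3LYP-D3(BJ)/def2-SVP to B3LYP-D3(BJ)/6-31G(d)//B3LYP-D3(BJ)/def2-SVP, in electronic energy in the gas phase, lowers the barrier, counted from the separated molecules, by 2.4 kcal/mol. For the next basis set, going from B3LYP-D3(BJ)/def2-SVP to B3LYP-D3(BJ)/def2-TZVP//B3LYP-D3(BJ)/def2-SVP, in electronic energy in the gas phase, raises the barrier, counted from the separated molecules, by 3.4 kcal/mol. For the change of functional, going from B3LYP-D3(BJ)/def2-SVP to ωB97X-D/def2-TZVP//B3LYP-D3(BJ)/def2-SVP, in electronic energy in the gas phase, raises the barrier, counted from the separated molecules, by 8.5 kcal/mol.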